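I begin with the neighbours of the bond between the rings. Here is my molecule: `FC(F)(F)c1cc(cc(CN(C)[C:1]([c:6]2[c:9]([cH:4]ccn2)-[c:3]2[cH:2]ccc[c:8]2[CH3:7])=O)c1)C(F)(F)F`. Around C3-C9, C8 bears a methyl group, C2 bears a hydrogen, C6 bears an acyl carbon and C4 bears a hydrogen. One ring is a benzene ring. The other is a pyridine ring, and its nitrogen sits beside C6. C1 is an amide carbonyl carbon. Its nitrogen carries a methyl group and a benzyl group, and that benzyl ring has two trifluoromethyl groups. No bond forms or breaks: this is a turn around the bond that joins two aromatic rings, through the flat form. I want numbers for this motion, and I take them all from one place. The structures and energies were obtained with OrbMol v2 (a neural network potential). Now I fix the route in my head. At the top C8 faces C4 and C2 faces C6. Only this passage was computed, not the one that brings C8 past C6. The drawing leaves me several questions. What twist does the molecule start from, and where does it finish? How near do the passing groups come at the top? Does C3-C9 stretch on the way up? Does the angle at C3 open? What does the passage cost, and where does it end?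

I take the shape first. At the outset the twist about C3-C9 is about 90°, at the top 1°, at the finish about 65°. At the top the dihedral angle C8-C3-C9-C6 comes to 177°. C3-C9 runs from 1.49 Å at the outset to 1.51 Å at the top and to 1.49 Å at the finish. The angle C8-C3-C9 passes from 121° through 125° at the top to 121°. Next I look at the two passing pairs. Where C8 passes C4, H7···H4 closes to 1.93 Å at the top. Where C2 passes C6, the nearest approach is H2···C1 at 2.05 Å. Before I read any energy, I note what the numbers stand on. The potential approximates ωB97M-V in def2-TZVPD. Now I turn to the energies. The measure is gas-phase electronic energy, from the first minimum, where nothing else is named. I find a 17.2 kcal/mol barrier in electronic energy. The path began from one starting conformer. My free-energy column gives 18.2 kcal/mol as the free energy of activation at 298 K (Grimme's treatment of low modes). The step ends 1.5 kcal/mol above its start in electronic energy. I also write down 15.7 kcal/mol in electronic energy for the reverse step. In free energy at 298 K the end lies at 1.1 kcal/mol against the start.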